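`C=[C:7](C)[NH2:6].N/[CH:1]=[CH:3]\O`

C7-C1 and N6-C3 are the bonds to be made and C7-N6 the bond to be broken in `C=[C:7](C)[NH2:6].N/[CH:1]=[CH:3]\O>>C=[C:7](C)[C@@H:1](N)[C@@H:3](O)[NH2:6]`. The bonds that change in this step: a carbon-carbon bond forms, a carbon-nitrogen bond forms, a carbon-nitrogen bond breaks and a carbon-carbon double bond becomes a single bond; the members of its class, steps that start from two molecules, drawn from a public data set and recomputed here, share this pattern. The sorting looks at the changing bonds and at which of them share an atom, at nothing beyond in the molecules; the members hold up to 10 non-hydrogen atoms. One molecule is propene with an amino group on its central carbon: C7 carries the methylene group, a methyl group and the nitrogen N6, which bears two hydrogens. The other partner is an ethene with one substituent on each alkene carbon, the amino group on C1 and the hydroxyl group on C3, drawn cis to each other across the double bond; C1 and C3 each also bear one hydrogen. The nitrogen N6 changes carbon, from C7 to C3, and C3-C1 drops to a single bond. At the saddle point the reacting atoms form a ring of four atoms, running C7, C1, C3, N6. In the product `C=[C:7](C)[C@@H:1](N)[C@H:3]([NH2:6])O`, C7 bears the methylene group, the methyl group and C1. C1 bears a hydrogen, its amino group and C7, while C3 bears a hydrogen, the hydroxyl group and the amino group of N6, which places nitrogen and oxygen on one carbon. C1 and C3 are both drawn as stereocentres.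

The geometries come from B3LYP-D3(BJ)/def2-SVP; the barriers, electronic energies in the gas phase, count from the separated molecules. At B3LYP/def2-SVP this step's barrier is 54.9 kcal/mol, at B3LYP-D3(BJ)/def2-SVP 47.7 kcal/mol: a move by -7.2 kcal/mol. Eight of ten of the 217 steps of its class computed alike show a move between -9.3 kcal/mol and -5.9 kcal/mol, with a median of -7.1 kcal/mol: this step lies inside that span. The barrier at B3LYP/def2-SVP with the class's median added came within 2.2 kcal/mol of the barrier at B3LYP-D3(BJ)/def2-SVP in eight of ten or more of these steps: allow for as much on a next step of the class. Taken as it is, this step's barrier at B3LYP/def2-SVP misses the one at B3LYP-D3(BJ)/def2-SVP by 7.2 kcal/mol; with the median added it reads 47.8 kcal/mol and misses by 0.1 kcal/mol: within the allowance. The 217 steps counted include this step.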